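`C1CC[N:4]([CH:8]2[CH2:3][CH2:5][N:6]([CH2:2]C(=O)[C@](O)(C3CCC3)c3ccccc3)[CH2:7][CH2:1]2)C1`

The moving part is the piperidine ring C5-C3-C8-C1-C7-N6 in `C1CC[N:4]([CH:8]2[CH2:3][CH2:5][N:6]([CH2:2]C(=O)[C@](O)(C3CCC3)c3ccccc3)[CH2:7][CH2:1]2)C1`. The step is a piperidine ring passing out of its chair. Its nitrogen, N6, is a tertiary amine, and C8, directly opposite across the ring, is the only ring carbon with a substituent: N4, the nitrogen of a pyrrolidine ring. The remaining ring atoms are methylene groups, with C3 and C1 flanking C8, and C5 and C7 flanking N6. Both energies and geometries were produced by a neural network potential, OrbMol v2. The substituent on N6 begins at the methylene C2, which leads to a ketone; beyond the carbonyl lies a stereogenic carbon bearing a hydroxyl group, a phenyl ring and a cyclobutyl ring. This side chain joins the ring at N6 alone. The drawing leaves several matters open. Which way do N4 and C2 point in the starting chair, and is that chair the lower of the pair? What shape does the ring reach? Does N6 keep its pyramidal geometry along the way? How far does the ring pucker at each point? What energy does the motion cost? The chair is the one in which N4 on C8 is axial and C2 on N6 is equatorial. Whether this chair is the lower of the two was not computed. The ring starts as a chair and finishes as a boat-like form. The potential mimics ωB97M-V with def2-TZVPD. The total of the bond angles around N6 goes from about 335° in the chair to 344° at the saddle and to about 340° in the boat-like form. The ring's puckering amplitude is 0.59 Å in the chair, 0.61 Å in the transition state and 0.74 Å in the boat-like form. Energies are gas-phase electronic energy, counted from the starting form. The motion costs a climb of 12.7 kcal/mol to the saddle point. The path was followed from one initial conformer. The second minimum sits 8.8 kcal/mol above the first. Leaving that form requires a return barrier of 3.9 kcal/mol. This is the first leg of a ring inversion; the way on to the other chair was not computed.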